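`CC[N:1]=[N+:9]=[N-:7].COC(=O)CC[C:5]#[CH:3]>>CC[n:1]1[n:9][n:7][cH:3][c:5]1CCC(=O)OC`

`CC[N:1]=[N+:9]=[N-:7].CCOC(=O)C[C:5]#[CH:3]>>CCOC(=O)C[c:5]1[n:1](CC)[n:9][n:7][cH:3]1`

The two reactions drawn here belong to one class: read from left to right, each is a 1,3-dipolar cycloaddition of an azide to an alkyne.

The single change between the two structures lies in the alkyne: the (methoxycarbonyl)methyl member carries a (methoxycarbonyl)methyl group where the ethoxycarbonyl member carries an ethoxycarbonyl group. The (methoxycarbonyl)methyl group is a methylene carbon bearing a methyl ester, and the ethoxycarbonyl group is an ethyl ester attached through its carbonyl carbon. Both members start from the same ethyl azide, a chain of three nitrogens, N1, N9 and N7, with the ethyl group on N1. Its partner is a terminal alkyne whose triple bond joins C5 to C3, and C3 bears hydrogen. In both members C5 bears a methylene carbon, and the changed group stands on that methylene carbon, one atom away from C5 and bonded to neither C5 nor C3. Two bonds form in both reactions, N1-C5 and N7-C3, and no bond is drawn as breaking. The three nitrogens and the two alkyne carbons thereby close a five-membered ring. Each product is a triazole: N1 carries the ethyl group, C3 keeps its hydrogen, and C5 carries the ester side chain. That chain has two methylene carbons between C5 and the ester carbonyl in the (methoxycarbonyl)methyl member, and one in the ethoxycarbonyl member.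

The geometries come from the gas phase for both media; which barrier is the lower is said only for gaps over 1.0 kcal/mol; the kind of energy and the level stay the same throughout: electronic energy, at B3LYP-D3(BJ)/def2-SVP; either member's barrier starts from the separated molecules. The (methoxycarbonyl)methyl member comes to a barrier of 12.6 kcal/mol in the gas phase, the ethoxycarbonyl member to one of 10.3 kcal/mol: the ethoxycarbonyl member has the lower barrier, by 2.3 kcal/mol. In a conductor-like polarizable continuum model of toluene the calculation gives 14.2 kcal/mol for the (methoxycarbonyl)methyl member and 12.3 kcal/mol for the ethoxycarbonyl member, a gap of 1.9 kcal/mol with the ethoxycarbonyl member as the lower. The (methoxycarbonyl)methyl member's barrier moves by +1.6 kcal/mol from the gas phase to the conductor-like model of toluene, the ethoxycarbonyl member's by +2.0 kcal/mol; the gap, the ethoxycarbonyl member's barrier less the (methoxycarbonyl)methyl member's, goes from -2.3 kcal/mol to -1.9 kcal/mol: a move of 0.4 kcal/mol. Among 510 counted pairs that 385 reactions of the class form, 1.1 kcal/mol is the median size of a barrier's move and 0.2 kcal/mol that of a gap's; eight of ten gaps move by 0.5 kcal/mol or less; counted over the 267 pairs whose gap is called in the gas phase: the same order in the conductor-like model of toluene in 241, the other order in none, too close to call in 26; this pair is among those counted. If a further pair of this class is in question, the estimate of the gap in the conductor-like model of toluene is the gap in the gas phase, to within 0.5 kcal/mol in eight cases of ten; a single barrier is another matter: its median move, 1.1 kcal/mol, is at least twice the gap's, 0.2 kcal/mol; these numbers are on the change of medium alone, not on how true the continuum model is. For this pair the gap's move is 0.4 kcal/mol: within the 0.5 kcal/mol that covers eight cases of ten; the ethoxycarbonyl member has the lower barrier in the gas phase and in the conductor-like model of toluene alike: the order holds.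

How often such an estimate holds was counted on some computed cases of the class; for further cases it may hold less often.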